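`O[c:6]1o[cH:7][c:2](O)[c:3]1O`

Which bonds must be made and broken among C6, C7, C2 and C3 in `O[c:6]1o[cH:7][c:2](O)[c:3]1O>>O[C@:6]12O[C@H:7]1[C:2](O)=[C:3]2O`, and what does a second kind of calculation on the same geometries do to the barrier of this step?

What changes in this step is this: a carbon-carbon bond forms, an aromatic carbon-carbon bond becomes a double bond, two aromatic carbon-carbon bonds become single bonds and two aromatic carbon-oxygen bonds become single bonds; the class of this step holds steps that start from one molecule, taken from a public data set and computed anew, that share one pattern of such changes with it.

Membership goes by the changing bonds and by which of them share an atom, not by what else the molecule bears; the largest member has 10 non-hydrogen atoms.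

The reactant is a furan, a five-membered ring of four carbons and one oxygen. C6 and C7 are the two carbons joined to that oxygen, and the ring path between them runs through C3 and C2. Hydroxyl groups stand on C6, C3 and C2, and C7 bears the one ring hydrogen. The new bond C6-C7 forms across the ring, joining two carbons that are linked in the reactant through the oxygen. C6-C3 drops to a single bond, C2-C7 drops to a single bond, and C3-C2 rises to a double bond. The product is bicyclic: a three-membered ring of C6, C7 and the oxygen shares C6-C7 with a four-membered carbon ring that holds the new double bond. C6 is now a saturated stereocentre bearing its hydroxyl group, and C7 is a saturated stereocentre bearing its hydrogen. C2 and C3 are the alkene carbons, each with a hydroxyl group.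

Barriers from the minimum at the reactant end of the path, in electronic energy, in the gas phase, on geometries optimised at B3LYP-D3(BJ)/def2-SVP.

Between B3LYP-D3(BJ)/def2-SVP and ωB97M-V/def2-TZVP this step's barrier moves by -2.5 kcal/mol: from 80.1 kcal/mol to 77.6 kcal/mol.

Eight of ten of the 61 steps of its class computed alike show a move between -3.2 kcal/mol and -1.2 kcal/mol, with a median of -2.3 kcal/mol: this step lies inside that span.

What carries over to a next step computed alike is the barrier at B3LYP-D3(BJ)/def2-SVP plus the class's median, with an allowance of 1.1 kcal/mol, as an estimate of the barrier at ωB97M-V/def2-TZVP: eight of ten or more of the counted steps lay inside.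

If nothing is added, this step's barrier at B3LYP-D3(BJ)/def2-SVP is 2.5 kcal/mol off the one at ωB97M-V/def2-TZVP; once the median is added the distance is 0.2 kcal/mol (the sum: 77.8 kcal/mol): within the allowance.

This step belongs to the 61 steps counted.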